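In `O=C1CC[N+:5](=[CH2:7])[N-:6]1.C[C:1]#[C:3]c1ccc(F)cc1>>C[C:1]1=[C:3](c2ccc(F)cc2)[CH2:7][N:5]2CCC(=O)[N:6]21` two new bonds are to be made, C7-C3 and N6-C1, and one pi bond is to be given up at each of C7-N5 and C3-C1. The step drawn here, read from left to right, is a 1,3-dipolar cycloaddition of an azomethine imine to an alkyne. One molecule, `[CH2:7]=[N+:5]1CCC(=O)[N-:6]1`, is a five-membered ring of a carbonyl carbon, two methylene carbons and the two bonded nitrogens N5 and N6. N5 carries the formal positive charge and a double bond to the exocyclic methylene carbon C7. N6 carries the formal negative charge and is bonded to the carbonyl carbon. The other molecule, `C[C:1]#[C:3]c1ccc(F)cc1`, has a carbon-carbon triple bond between C1 and C3; C1 bears a methyl group and C3 a para-fluorophenyl group. C7-C3 forms between the methylene end of the ring compound and the aryl-bearing alkyne carbon, and N6-C1 joins the negatively charged nitrogen to the methyl-bearing alkyne carbon. C7-N5 drops to a single bond. In `C[C:1]1=[C:3](c2ccc(F)cc2)[CH2:7][N:5]2CCC(=O)[N:6]12`, C3-C1 is a double bond, N5 and N6 carry no formal charge, and C1, C3, C7, N5 and N6 make up a new five-membered ring, fused through the two nitrogens to the ring that holds the carbonyl group. As its zero a barrier has the separated molecules; the geometries are those optimised in the gas phase, and a solvent model enters by single-point energies on them; one level serves throughout, B3LYP-D3(BJ)/def2-SVP, and the energies are electronic. For this step a barrier of 12.2 kcal/mol in a conductor-like polarizable continuum model of acetonitrile stands beside one of 12.1 kcal/mol in the SMD (solvation model based on density) continuum model of acetonitrile; that makes a shift of -0.1 kcal/mol. Looking at all 207 counted steps of this class, the barrier shifts by a median of -0.7 kcal/mol, in eight of ten steps by -1.3 kcal/mol to -0.3 kcal/mol; this step is one of the counted; it lies above that span. Should a further step of the class come up, the estimate of the barrier in the SMD model of acetonitrile is the value in the conductor-like model of acetonitrile less 0.7 kcal/mol; that estimate has a margin of 0.6 kcal/mol, the span's greatest distance from the median; the margin speaks of the shift alone and leaves open whether either model is right; the margin of this class is larger than half of its median shift (0.6 kcal/mol against 0.7 kcal/mol): in eight of ten counted steps the barrier shifts the same way, by -1.3 kcal/mol at one end and -0.3 kcal/mol at the other. Taking this step as the case, 12.2 kcal/mol less 0.7 kcal/mol is 11.5 kcal/mol; computed in the SMD model of acetonitrile, the barrier is 12.1 kcal/mol, a distance of 0.6 kcal/mol, inside the margin; without the 0.7 kcal/mol of the rule the gap is 0.1 kcal/mol, the smaller of the two: here the 0.7 kcal/mol takes the estimate further off; a step past the span's end nearer the median may still be inside the margin, which goes by the longer side.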